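What do people mean by "the barrier" of this step, `O=[C:1]=[C:2](Cl)Cl.CCOC[C:4]#[CH:6]>>CCOC[C:4]1=[CH:6][C:2](Cl)(Cl)[C:1]1=O`?

Take the bonds as they are drawn. C2-C6 and C1-C4 are the two new bonds, and they close a ring of four carbons: C1, C2, C6 and C4. C2-C1, the double bond of the ketene, drops to a single bond. C4-C6 is drawn as a triple bond in the alkyne and as a double bond in the product. The oxygen stays on C1, both chlorines stay on C2, and the ethoxymethyl group stays on C4, with the hydrogen still on C6.

The step drawn here, read from left to right, is a [2+2] cycloaddition of a ketene with an alkyne to a cyclobutenone.

Between those two ends stands a saddle point, and your question is about its height. How high is it above the two separated molecules? What happens to that height when the zero-point energy comes in? What does enthalpy do to it, and what does free energy do? Does the treatment of the low modes move it, and does the standard state? All these numbers belong to one and the same saddle point, so each needs its label.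

Fix a convention before any number: energies are given in electronic energy at ωB97M-V/def2-TZVP//B3LYP-D3(BJ)/def2-SVP in the gas phase and a barrier is counted from the separated molecules, unless something else is named. On that footing, the step has a 19.0 kcal/mol barrier above the separated molecules, in electronic energy at ωB97M-V/def2-TZVP//B3LYP-D3(BJ)/def2-SVP in the gas phase.

Now walk through the kinds of energy one at a time. With the zero-point term comes a 19.4 kcal/mol barrier above the separated molecules, in electronic energy with zero-point energy at ωB97M-V/def2-TZVP//B3LYP-D3(BJ)/def2-SVP in the gas phase. The same move can be written as a shift: at B3LYP-D3(BJ)/def2-SVP in the gas phase, electronic energy with zero-point energy in place of electronic energy moves the barrier, counted from the separated molecules, by 0.4 kcal/mol: the two values count as about the same.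

Enthalpy is the next kind, and the calculation has a 19.0 kcal/mol barrier above the separated molecules, in enthalpy at ωB97M-V/def2-TZVP//B3LYP-D3(BJ)/def2-SVP in the gas phase. Written as a shift, at B3LYP-D3(BJ)/def2-SVP in the gas phase, enthalpy in place of electronic energy moves the barrier, counted from the separated molecules, by 0.0 kcal/mol: the two values count as about the same.

Free energy comes next, and its harmonic form brings a 31.7 kcal/mol barrier above the separated molecules, in free energy (harmonic, 1 atm) at ωB97M-V/def2-TZVP//B3LYP-D3(BJ)/def2-SVP in the gas phase. As a shift, at B3LYP-D3(BJ)/def2-SVP in the gas phase, free energy (harmonic, 1 atm) in place of electronic energy raises the barrier, counted from the separated molecules, by 12.7 kcal/mol.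

Then comes the treatment of the low modes. Treating them after Grimme, the calculation arrives at a 32.8 kcal/mol barrier above the separated molecules, in free energy (low modes after Grimme, 1 atm) at ωB97M-V/def2-TZVP//B3LYP-D3(BJ)/def2-SVP in the gas phase. The matching shift is this one: at B3LYP-D3(BJ)/def2-SVP in the gas phase, free energy (low modes after Grimme, 1 atm) in place of electronic energy raises the barrier, counted from the separated molecules, by 13.8 kcal/mol.

One convention remains. A free energy for dissolved species takes as its standard state a fixed concentration of each species, where the other convention takes a fixed pressure. On that molar footing, the harmonic treatment gives a 29.8 kcal/mol barrier above the separated molecules, in free energy (harmonic, 1 M) at ωB97M-V/def2-TZVP//B3LYP-D3(BJ)/def2-SVP in the gas phase. The Grimme treatment gives a 30.9 kcal/mol barrier above the separated molecules, in free energy (low modes after Grimme, 1 M) at ωB97M-V/def2-TZVP//B3LYP-D3(BJ)/def2-SVP in the gas phase.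

Past the saddle point, the path ends at the cyclobutenone `CCOCC1=CC(Cl)(Cl)C1=O`, with its ring of four carbons closed.

The step shows a reaction energy that comes to -53.3 kcal/mol between the minima at the two ends of the path, in electronic energy at B3LYP-D3(BJ)/def2-SVP in the gas phase.

It also shows a reaction energy that comes to -53.0 kcal/mol between the minima at the two ends of the path, in electronic energy at ωB97M-V/def2-TZVP//B3LYP-D3(BJ)/def2-SVP in the gas phase.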